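Student: In `c1ccc(O[CH2:6][C:7][Cl:2])cc1>>c1ccc(O/[CH:6]=[CH:7]/[Cl:2])cc1`, which bonds have to be made and which have to be broken?

Tutor: H6-C7 has to form and H6-C6 has to break. As drawn, from left to right, this step is a 1,2-shift of hydrogen in a singlet carbene. The left-hand molecule, `[Cl:2][C:7][CH2:6]Oc1ccccc1`, is a phenyl ether whose oxygen carries a two-carbon chain. C6 is the chain carbon on that oxygen, and it holds two hydrogens, H6 among them. C7, the end of the chain, is the carbene carbon: it carries no hydrogen, and Cl2 is its one substituent. Each of the two reacting carbons thus bears one heteroatom, oxygen on C6 and chlorine on C7. The right-hand molecule, `[Cl:2]/[CH:7]=[CH:6]/Oc1ccccc1`, is a chloroalkene and an enol ether. C6-C7 rises to a double bond, with the oxygen on one end and the chlorine on the other. With the former H6 on C7, each end of that double bond holds one hydrogen. As drawn, the chlorine and the oxygen lie on opposite sides of the double bond, which makes the right-hand molecule the trans isomer. Energies, geometries and harmonic frequencies alike come from B3LYP-D3(BJ)/def2-SVP, gas phase; throughout this class one molecule becomes another; for both reaction energies the reactant side's energy is taken off the product side's: a difference between the reactant and the product, each at its lowest located minimum; each species counts as an ideal gas at 1 atm, 298.15 K. This step's reaction energy is -60.2 kcal/mol in electronic energy and -59.2 kcal/mol in free energy: a correction of +1.0 kcal/mol. The correction splits into +1.1 kcal/mol from zero-point energy and thermal enthalpy and -0.1 kcal/mol from the entropy term. Across all classes, over 14,077 computed steps in which one molecule becomes another (none larger than 26 non-hydrogen atoms), the correction has a median of 0.0 kcal/mol, and four in five lie between -1.7 kcal/mol and +2.8 kcal/mol; where no class is known, nothing is added to the electronic reaction energy; keep a margin of 2.8 kcal/mol. Among 117 counted steps of this class the median correction is +1.7 kcal/mol; +0.3 kcal/mol to +2.8 kcal/mol holds four in five; the step told here stands inside that range. Knowing the class sharpens the estimate: add 1.7 kcal/mol to the electronic reaction energy of a further step to reach the one in free energy, margin 1.4 kcal/mol, that range's farthest reach from its median; it is the correction's spread that the margin measures: how accurate the reaction energy is at this level is another matter. On this step the coarser rule adds nothing: -60.2 kcal/mol against -59.2 kcal/mol computed, 1.0 kcal/mol apart, inside the coarser rule's margin of 2.8 kcal/mol. The class's rule on this step: -60.2 kcal/mol plus 1.7 kcal/mol gives -58.5 kcal/mol, 0.7 kcal/mol from the computed -59.2 kcal/mol, inside the class's margin of 1.4 kcal/mol; here the class's rule comes nearer.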